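In `C[C:9]#[N+:3][N-:8][CH:6]=[O:5]>>C[c:9]1[n:3][n:8][cH:6][o:5]1` the bond to be made is C9-O5, and as drawn no bond is broken outright: C9-N3, N8-C6 and C6-O5 all remain, each with a new order. As drawn, from left to right, this step is a ring closure of an N-acyl nitrile imine to a 1,3,4-oxadiazole.

The reactant is a single open-chain molecule, and its five reacting atoms run in the sequence C9, N3, N8, C6, O5. C9 bears the methyl group and is joined by a triple bond to N3, which carries the formal positive charge. N3 is joined by a single bond to N8, which carries the formal negative charge. N8 is joined by a single bond to C6. C6 bears one hydrogen and is joined by a double bond to O5, which makes this end of the chain a formyl group on N8. The two formal charges stand on neighbouring nitrogen atoms, and the molecule as a whole is neutral. Neither nitrogen bears a substituent beyond its neighbours in the chain. C9 and O5 are the two ends of the reacting chain, and in the reactant they share no bond. O5 has C6 as its sole neighbour.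

C9-O5 forms and joins these two ends. Along the chain, C9-N3 drops to a double bond, N8-C6 rises to a double bond and C6-O5 drops to a single bond. The product has a new five-membered ring of C9, N3, N8, C6 and O5, in which O5 now bears two carbon atoms, C9 bears the methyl group, C6 bears its hydrogen, and no formal charge remains.

In this class one molecule passes through the saddle point; level, geometries and harmonic frequencies: B3LYP-D3(BJ)/def2-SVP, gas phase; both barriers count from the reactant at its lowest located minimum. The energy that vibrations keep at absolute zero, the zero-point energy, differs between starting point and saddle point: that difference is added. 7.0 kcal/mol in electronic energy, 6.5 kcal/mol with zero-point energy: a correction of -0.5 kcal/mol. In the 97 reactions counted for this class the median correction is -0.4 kcal/mol, four in five from -0.5 kcal/mol to -0.3 kcal/mol. What to try on a further reaction of the class: take off 0.4 kcal/mol, allow a margin of 0.1 kcal/mol; at least four cases in five stayed inside that. What the median correction gives here, 6.6 kcal/mol, misses the computed 6.5 kcal/mol by 0.1 kcal/mol: inside the margin.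

How often such an estimate holds was counted on some computed cases of the class; for further cases it may hold less often.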